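Both reactions start from the same diene, `C[C:5]1=[CH:3]C[CH:2]=[CH:9]1`, a five-membered ring with a methyl group on C5 and a methylene between its two ends, C2 and C3. C5 stands next to C3. The other partner is an aldehyde: `C[CH:4]=[O:1]` in the methyl member and `[O:1]=[CH:4]C(F)(F)F` in the trifluoromethyl member. The varied group sits directly on C4, the carbonyl carbon, an atom that gains a bond.

Which bonds change? The methyl member runs as `C[C:5]1=[CH:3]C[CH:2]=[CH:9]1.C[CH:4]=[O:1]>>C[C:5]1=[CH:9][C@H:2]2C[C@@H:3]1[O:1][C@@H:4]2C`. Two bonds form, C2-C4 and C3-O1. C4-O1 drops to a single bond, as do C2-C9 and C5-C3, while C9-C5 rises to a double bond. In both members the reacting atoms form a ring of six atoms, on the exo path.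

What should the swap on C4 do to the barrier? From the structures one would expect the methyl aldehyde to be a poor partner for the diene. The forecaster reasoned that a methyl group on C4 would raise the empty orbital the diene must attack. It expected the three fluorines to pull electron density from C4 and to lower that orbital. The forecaster argued that the methyl group on C5 would make the diene electron-rich, and it reasoned that a stronger acceptor on the aldehyde should then lower the barrier. The forecaster expected the trifluoromethyl member to have the clearly lower barrier, and it guessed a size for the gap.

Barriers are counted from the separated molecules; unless something else is named they are given in electronic energy, in the gas phase, at ωB97M-V/def2-TZVP//B3LYP-D3(BJ)/def2-SVP. Concerning the ordering of the two barriers in the calculation, the blind forecast that the trifluoromethyl member would have the lower barrier holds: the barrier in electronic energy above the separated molecules at ωB97M-V/def2-TZVP//B3LYP-D3(BJ)/def2-SVP in the gas phase for the trifluoromethyl member, 12.4 kcal/mol, is lower than that for the methyl member, 23.1 kcal/mol. As to the size of the gap, the blind forecast of 6.0 kcal/mol for the gap by which the trifluoromethyl member would lie below the other, both barriers taken in electronic energy above the separated molecules at ωB97M-V/def2-TZVP//B3LYP-D3(BJ)/def2-SVP in the gas phase, came out 4.7 kcal/mol too small.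

What does the change on C4 do from one member to the other? Passing from the methyl group to the trifluoromethyl group, the barrier in electronic energy above the separated molecules at ωB97M-V/def2-TZVP//B3LYP-D3(BJ)/def2-SVP in the gas phase of the trifluoromethyl member lies 10.7 kcal/mol below that of the methyl member.

What do the two transition states look like, bond by bond? Bond orders are Wiberg bond orders in the IAO basis, at B3LYP-D3(BJ)/def2-SVP. The group sits on C4. The bond to look at next is therefore C2-C4, the new bond at that carbon. For this bond, the two members are about the same in the C2-C4 distance and the share of its change in bond order that C2-C4 has made, all at the transition state.

The other forming bond is C3-O1, which joins the oxygen to the end of the diene beside C5. In the optimised structures, C3-O1 at the transition state of the methyl member, 2.08 Å, is shorter than that bond at the transition state of the trifluoromethyl member, 2.18 Å. Measured by bond order, the share of its change in bond order that C3-O1 has made at the transition state of the trifluoromethyl member, 30%, is smaller than that at the transition state of the methyl member, 36%. Within the trifluoromethyl member, at the transition state of the trifluoromethyl member, C3-O1 is less advanced than C2-C4. As for the position along the path, the transition state is central in both members.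

Where does the step end? In the calculation, the reaction energy in electronic energy between the separate, relaxed molecules of the two sides at ωB97M-V/def2-TZVP//B3LYP-D3(BJ)/def2-SVP in the gas phase for the trifluoromethyl member, -21.8 kcal/mol, is lower than that for the methyl member, -11.5 kcal/mol.

Does the C3-O1 distance at the transition state go along with the barrier?

In this pair the lower barrier in electronic energy above the separated molecules at ωB97M-V/def2-TZVP//B3LYP-D3(BJ)/def2-SVP in the gas phase goes with the longer C3-O1 distance at the transition state.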